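In `COc1cc[nH:3][c:7](=[O:4])c1.[OH2:8]>>COc1cc[n:3][c:7]([OH:4])c1.[OH2:8]`, how high is the barrier that separates the left side from the right? As drawn, from left to right, this step is a tautomerisation by a 1,3-proton shift over one relay molecule. Partner A is `COc1cc[nH:3][c:7](=[O:4])c1`, which bears N3, O4, C7 and H3, and partner B is `[OH2:8]`, which bears H8 and O8. Partner A is a ring of six atoms with a methoxy group on one ring carbon. That ring carbon stands opposite N3. N3 carries H3, and C7, the neighbour of N3, carries O4 as a carbonyl oxygen. Two bonds must form, H3-O8 and O4-H8, and two must break, H3-N3 and O8-H8. C7-O4, drawn double on the left, drops to a single bond on the right. Partner B thus hands H8 to O4 and takes up H3 from N3. Do the two hydrogens travel at one pace? Does the path pass through an intermediate, or does one saddle point connect the two sides?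

The optimised saddle point has a single imaginary frequency of 1054i cm-1. Its geometry shows lengths of 1.33 Å for H3-O8 and 1.08 Å for O4-H8 and 1.20 Å for H3-N3 and 1.42 Å for O8-H8 at the transition state. The bond orders are of Wiberg's kind, in the IAO basis and the charges are IAO charges, at B3LYP-D3(BJ)/ma-def2-SVP (with p functions on hydrogen). The two bonds on H8 form a pair: along the path O4-H8 and O8-H8 change together. At each hydrogen, how far has the new bond come, and how far has the old one gone? Around H8, O4-H8 has covered 73% of the way to its product bond order at the transition state, and O8-H8 has covered 71% of the way to its product bond order. Around H3, H3-O8 has covered 44% of the way to its product bond order, and H3-N3 has covered 42% of the way to its product bond order. At the transition state, O4-H8 is further along than H3-O8, and O8-H8 is further along than H3-N3 at the transition state. Where does this place the saddle point? The four forming and breaking bonds have made 58% of their change in bond order on average at the transition state, and this is a central transition state. The calculation also finds a synchronicity of 0.83 at the transition state. The path has a single stage.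

Which bonds carry the motion through the saddle point? Of the stretching of the four forming and breaking bonds in the imaginary mode, H3-O8 makes up 50%, and of the stretching of the four forming and breaking bonds in the imaginary mode, H3-N3 makes up 36%. Which partner gives up charge on the way there? Partner A has given up 0.16 e of charge at the transition state, and partner B has taken up 0.16 e of charge at the transition state.

That leaves the height of the barrier. Unless something else is named, an energy here is an electronic energy at ωB97M-V/def2-TZVP on geometries from B3LYP-D3(BJ)/ma-def2-SVP (with p functions on hydrogen) in a conductor-like polarizable continuum model of water, and a barrier is counted from the separated molecules; the geometries were optimised in that medium too. The calculation gives a barrier in electronic energy above the separated molecules at ωB97M-V/def2-TZVP//B3LYP-D3(BJ)/ma-def2-SVP (with p functions on hydrogen) in a conductor-like polarizable continuum model of water that comes to 11.1 kcal/mol. Where does the step end? It closes with a reaction energy in electronic energy between the separate, relaxed molecules of the two sides at ωB97M-V/def2-TZVP//B3LYP-D3(BJ)/ma-def2-SVP (with p functions on hydrogen) in a conductor-like polarizable continuum model of water that comes to 5.6 kcal/mol.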